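The question: how high is the barrier of this step, how long are the two forming bonds at its transition state, and is that transition state early? The forecaster could see the structures, the bonds that change, the level and the medium, and it could see no number of the calculation. As drawn, from left to right, this step is a 1,3-dipolar cycloaddition of an azimine to an alkene. Partner A is `C/[N:9]=[N+:8](\C)[N-:1]C(C)=O`, which bears N1, N8 and N9, and partner B is `[CH2:2]=[CH:5]C(=O)OC`, which bears C2 and C5. Partner A carries an acetyl group on N1 and methyl groups on N8 and N9, with the formal negative charge on N1 and the formal positive charge on N8. Partner B carries the ester group on C5, and C2 is its methylene end. N1-C2 and N9-C5 form in this step. The product holds a five-membered ring of three nitrogens and two carbons.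

The forecaster reasoned that the ester group would draw density out of the double bond and make C2 the natural site of attack. It expected the formal negative charge to make N1 the more nucleophilic end of partner A despite the acetyl group. N1-C2 should therefore be the shorter of the two forming bonds at the transition state, with N9-C5 the longer one. The forecaster judged partner A a reactive dipole with a small frontier gap and partner B an activated alkene. The barrier should be kept down by these two features, though the acetyl group on N1 should take some reactivity away. The forecaster reasoned that two new nitrogen-carbon bonds would outweigh the weak pi bonding lost, and it concluded that the step should release much energy and that the saddle point should come early with both forming bonds still long.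

The transition state in the calculation has the endo shape, with the ester carbonyl group s-cis to the reacting double bond beside it, and a single imaginary frequency of 355i cm-1. At the carbon bearing the ester group, the optimised structure has an N9-C5 distance of 2.38 Å at the transition state. The forecast of 2.45 Å for N9-C5 was 0.07 Å too long, which counts as a hit. At the methylene end, the same structure has an N1-C2 distance of 1.93 Å. The forecast of 2.15 Å for N1-C2 was 0.22 Å too long. The product end of the path has an N9-C5 distance of 1.46 Å at the product end of the path and an N1-C2 distance of 1.47 Å.

By bond order is meant the Wiberg bond order in the IAO basis, by charge the IAO charge, at B3LYP-D3(BJ)/def2-SVP. The new bonds stand at a bond order of 0.25 for N9-C5 at the transition state and a bond order of 0.48 for N1-C2. Of the bonds already present, the structure shows a bond order of 1.45 for N9-N8 and a bond order of 1.41 for C5-C2. In terms of progress, N9-C5 has made 24% of its change in bond order, and N1-C2 has made 46% of its change in bond order. The two forming bonds have made 35% of their change in bond order on average. The blind forecast that the transition state would be early holds: the saddle point is early. Between the partners, partner A has given up 0.12 e of charge at the transition state, and partner B has taken up 0.12 e of charge at the transition state. Among the frontier orbitals, the gap from the HOMO of partner A to the LUMO of partner B at B3LYP-D3(BJ)/def2-SVP, 5.0 eV, is smaller than the gap from the HOMO of partner B to the LUMO of partner A at B3LYP-D3(BJ)/def2-SVP, 5.5 eV.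

Now the energies. Barriers are counted from the separated molecules; unless something else is named they are given in electronic energy, in the gas phase, at ωB97M-V/def2-TZVP//B3LYP-D3(BJ)/def2-SVP. The first cost of reaching the saddle point is 5.6 kcal/mol of electronic energy to distort partner A into its transition-state shape at B3LYP-D3(BJ)/def2-SVP in the gas phase. The second is 9.2 kcal/mol of electronic energy to distort partner B into its transition-state shape at B3LYP-D3(BJ)/def2-SVP in the gas phase. Against these stands an electronic interaction energy of -18.4 kcal/mol between the two distorted partners at the transition state at B3LYP-D3(BJ)/def2-SVP in the gas phase. For the height of the saddle point itself, the calculation gives a 4.0 kcal/mol barrier in electronic energy above the separated molecules at ωB97M-V/def2-TZVP//B3LYP-D3(BJ)/def2-SVP in the gas phase. The blind forecast of 12.0 kcal/mol for the barrier in electronic energy above the separated molecules at ωB97M-V/def2-TZVP//B3LYP-D3(BJ)/def2-SVP in the gas phase was 8.0 kcal/mol too high.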